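`COC(=O)[C:5](C#N)=[N+:1]=[N-:2].N#CC[CH:4]=[CH2:6]`

Let us draw the ring of atoms in which the bonds change: C5, N1, N2, C6, C4, and back to C5. At the saddle point the reacting atoms form a ring of five atoms, and the ester carbonyl group is s-trans to the reacting C5-N1 double bond. The first molecule is `COC(=O)[C:5](C#N)=[N+:1]=[N-:2]`. C5 carries a methyl ester group and a cyano group, and it is joined to N1, which bears the formal positive charge; N2, at the open end, bears the negative one. The second molecule is `N#CC[CH:4]=[CH2:6]`. Its C4 holds a cyanomethyl group, and C6 is the methylene end.

We read the product next, `COC(=O)[C@:5]1(C#N)[N:1]=[N:2][CH2:6][C@@H:4]1CC#N`. Two bonds form: C5-C4 is a new bond, and N2-C6 is a new bond. C5-N1 drops to a single bond. C4-C6 drops to a single bond. N1 and N2 are drawn with a double bond between them in the product. C5 and C4 become stereocentres.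

Now we need an energy, and with it a convention: barriers are counted from the separated molecules; unless something else is named they are given in electronic energy, in the gas phase, at B3LYP-D3(BJ)/def2-SVP. The geometries of the saddle point and of the minima on both sides were optimised at B3LYP-D3(BJ)/def2-SVP; each further level is a single point on those geometries. How high does the saddle point stand, and what does the step give back? At the geometry's own level we write down a barrier of 13.8 kcal/mol in electronic energy above the separated molecules at B3LYP-D3(BJ)/def2-SVP in the gas phase. Beside it goes a reaction energy of -22.6 kcal/mol in electronic energy between the separate, relaxed molecules of the two sides at B3LYP-D3(BJ)/def2-SVP in the gas phase.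

How far does the number differ once we change the basis set and keep everything else? We take the Pople basis next, and the computed value is a barrier of 11.5 kcal/mol in electronic energy above the separated molecules at B3LYP-D3(BJ)/6-31G(d)//B3LYP-D3(BJ)/def2-SVP in the gas phase. As a shift, going from B3LYP-D3(BJ)/def2-SVP to B3LYP-D3(BJ)/6-31G(d)//B3LYP-D3(BJ)/def2-SVP, in electronic energy in the gas phase, lowers the barrier, counted from the separated molecules, by 2.3 kcal/mol. For the whole step this level has a reaction energy of -26.5 kcal/mol in electronic energy between the separate, relaxed molecules of the two sides at B3LYP-D3(BJ)/6-31G(d)//B3LYP-D3(BJ)/def2-SVP in the gas phase.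

Then the triple-zeta basis. Here we find a barrier of 18.1 kcal/mol in electronic energy above the separated molecules at B3LYP-D3(BJ)/def2-TZVP//B3LYP-D3(BJ)/def2-SVP in the gas phase. Against our starting level, going from B3LYP-D3(BJ)/def2-SVP to B3LYP-D3(BJ)/def2-TZVP//B3LYP-D3(BJ)/def2-SVP, in electronic energy in the gas phase, raises the barrier, counted from the separated molecules, by 4.3 kcal/mol. The step itself comes with a reaction energy of -16.6 kcal/mol in electronic energy between the separate, relaxed molecules of the two sides at B3LYP-D3(BJ)/def2-TZVP//B3LYP-D3(BJ)/def2-SVP in the gas phase.

What does the remaining level say, the one with another functional? On the same geometries we obtain a barrier of 16.5 kcal/mol in electronic energy above the separated molecules at M06-2X/6-31G(d)//B3LYP-D3(BJ)/def2-SVP in the gas phase. With it comes a reaction energy of -31.2 kcal/mol in electronic energy between the separate, relaxed molecules of the two sides at M06-2X/6-31G(d)//B3LYP-D3(BJ)/def2-SVP in the gas phase. For the shift, going from B3LYP-D3(BJ)/def2-SVP to M06-2X/6-31G(d)//B3LYP-D3(BJ)/def2-SVP, in electronic energy in the gas phase, raises the barrier, counted from the separated molecules, by 2.8 kcal/mol. Outside that comparison, ωB97M-V/def2-TZVP, which benchmarks usually find more accurate, gives this step a barrier of 20.4 kcal/mol and a reaction energy of -27.1 kcal/mol on the same geometries.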